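Notes to self on the loss of carbon dioxide from `COC(=O)OC#N`. The forecaster's first thought was that the methoxy oxygen should shift from the carbonyl carbon to the cyanate carbon in one go, through a small ring. The forecaster reasoned that the cyano group would make its carbon a good target for a lone pair of the methoxy oxygen, so that the new bond could begin to build while the old bond to the carbonyl carbon was still there. It reasoned that the carbonyl oxygen and the leaving oxygen would steady the fragment that becomes carbon dioxide, and that this should allow the single bonds at that carbon to stretch. The methyl group was thought to be a spectator that might help the attack only a touch. On the barrier, the forecaster argued that a ring this small with three sigma bonds changing should be costly. It thought that pulling the leaving oxygen off a carbon triply bonded to nitrogen would add to the cost, and that the cyano carbon and the gain from forming carbon dioxide would take some of it back. The forecaster judged that the products would be the more stable side, and it concluded that the transition state should be central. The forming and the breaking bond at the methoxy oxygen were expected to be partial bonds stretched to much the same degree.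

Now what the drawn structures say, with labels: `C[O:1][C:6](=O)[O:9][C:4]#N>>C[O:1][C:4]#N.O=[C:6]=[O:9]`. In the reactant O1 carries the methyl group and is bonded to C6, C6 also carries the carbonyl oxygen and O9, and O9 is bonded to C4 of the cyano group. Between reactant and products O1-C4 forms, O9-C4 breaks and C6-O1 breaks. The reacting atoms O1, C6, O9 and C4 make a ring of four atoms at the saddle point. The products are `COC#N` and `O=C=O`.

Geometry of the saddle point next. The calculation gives lengths of 1.54 Å for O1-C4 and 1.63 Å for O9-C4 and 1.56 Å for C6-O1 at the transition state. On the two bonds to C4: O1-C4 at the transition state, 1.54 Å, is shorter than O9-C4, 1.63 Å.

For the electronic side I need a convention: the bond orders are of Wiberg's kind, in the IAO basis and the charges are IAO charges, at B3LYP-D3(BJ)/def2-SVP on the data set's geometries. The calculation gives a bond order of 0.66 for O1-C4 at the transition state, a bond order of 0.58 for O9-C4 and a bond order of 0.64 for C6-O1. The bond that stays in carbon dioxide shows a bond order of 1.30 for C6-O9. On how far each has come: O1-C4 has made 58% of its change in bond order, and O9-C4 has made 48% of its change in bond order. For the third bond, C6-O1 has made 42% of its change in bond order. As an overall figure, on average the three forming and breaking bonds stand at 49% of their change in bond order. The calculation also gives a synchronicity of 0.92 at the transition state. The charges in the ring come out as 0.28 e on C4 at the transition state, -0.33 e on O9 and 0.66 e on C6. The methoxy oxygen carries -0.22 e on O1.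

Now the energies, and the convention for them: unless something else is named, an energy here is an electronic energy at B3LYP-D3/TZVP in the gas phase, and a barrier is counted from the reactant as the data set optimised it on its own. The RGD1 data set reports no path followed from this saddle point at a DFT level; it assigned the saddle point to this reaction with a trained classifier; the energies, at B3LYP-D3/TZVP, are the set's own, and the bond orders and charges are ours, at B3LYP-D3(BJ)/def2-SVP on the set's geometries. For the forward step the calculation gives a 56.6 kcal/mol barrier in electronic energy at B3LYP-D3/TZVP in the gas phase (above the reactant as the data set optimised it on its own). For the balance of the two sides it gives a reaction energy in electronic energy at B3LYP-D3/TZVP in the gas phase (between the molecules of the two sides, each as the data set optimised it on its own) that comes to -14.3 kcal/mol. For the way back it gives a reverse barrier in electronic energy at B3LYP-D3/TZVP in the gas phase (above the separate products, each as the data set optimised it on its own) that comes to 70.8 kcal/mol.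

Item by item, for my own calibration on this case. On the barrier: the blind forecast of 38.0 kcal/mol for the barrier in electronic energy at B3LYP-D3/TZVP in the gas phase (above the reactant as the data set optimised it on its own) lies 18.6 kcal/mol under the calculated value. On the new bond at the methoxy oxygen: the blind forecast of 1.90 Å for O1-C4 at the transition state is 0.36 Å longer than the calculated value. On the old bond at the methoxy oxygen: the forecast of 1.80 Å for C6-O1 is 0.24 Å longer than the calculated value. On where the saddle point sits: the blind forecast that the transition state would be central holds: this is a central transition state.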